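Exam question: which bonds change, and between which atoms, in the step `C[C@@H:7]1[O:6][CH:4]=[C:1]1c1ncco1>>C/[CH:7]=[C:1](/c1ncco1)[CH:4]=[O:6]`? In `C[C@@H:7]1[O:6][CH:4]=[C:1]1c1ncco1`, C7 bears a methyl group and a hydrogen and is a drawn stereocentre, C1 bears an oxazole ring through the oxazole carbon that stands between its nitrogen and its oxygen, and C4 bears a single hydrogen. As drawn, from left to right, this step is a four-electron ring opening of a 2H-oxete. The reactant is a four-membered ring of C1, C4, O6 and C7, with O6 as its one heteroatom and C4-C1 as its one double bond. The O6-C7 bond breaks, and the ring is open. O6-C4 rises to a double bond. C4-C1 drops to a single bond. C1-C7 rises to a double bond. The product `C/[CH:7]=[C:1](\[CH:4]=[O:6])c1ncco1` is an open-chain unsaturated aldehyde, with C4 as the aldehyde carbon. In it, C1 is the alkene carbon that bears both the oxazole ring and the aldehyde group, and C7, the other alkene carbon, is no longer a stereocentre.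

Every barrier here is an electronic energy at B3LYP-D3(BJ)/def2-SVP; the zero of every barrier is the reactant at its lowest located minimum; every structure stays as optimised in the gas phase; a solvent model changes the energy alone. For this step the calculation gives a barrier of 26.1 kcal/mol in a conductor-like polarizable continuum model of acetonitrile and of 26.3 kcal/mol in the SMD (solvation model based on density) continuum model of acetonitrile: the change of model shifts the barrier by +0.2 kcal/mol. Looking at all 318 counted steps of this class, this change of model moves the barrier by +0.3 kcal/mol in the median; +0.1 kcal/mol to +0.5 kcal/mol covers eight of ten steps; this step is one of the counted; it lies within that span. Turning to a further step of this class, the barrier in the conductor-like model of acetonitrile plus 0.3 kcal/mol serves as the estimate of the one in the SMD model of acetonitrile; the margin on that is 0.2 kcal/mol, the farthest that the span runs from its median; the margin is on the shift alone, not on how true either model is; at 0.2 kcal/mol the margin is over half of the median's 0.3 kcal/mol: the rule says which way the barrier shifts rather than how far. On the present step 26.1 kcal/mol plus 0.3 kcal/mol comes out at 26.4 kcal/mol, and the calculation in the SMD model of acetonitrile has 26.3 kcal/mol; the gap, 0.1 kcal/mol, lies inside the margin; with nothing added the gap would be 0.2 kcal/mol.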